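`C[C:5](C)=[N+:8](c1ccco1)[BH3-:6]`

Two methyl groups on C5, a furan ring on N8, three hydrogens on B6: that is what the drawing has around the reacting atoms, `C[C:5](C)=[N+:8](c1ccco1)[BH3-:6]>>C[CH:5](C)[N:8](c1ccco1)[BH2:6]`. The reactant is the adduct of borane with the imine of acetone whose nitrogen carries the furan ring. B6 is joined to N8, and N8 is double-bonded to C5. Formal charges as drawn: plus on N8, minus on B6. The furan is a five-membered ring with one oxygen, and the ring carbon next to that oxygen is the one joined to the nitrogen. C5 is the imine carbon, with N8 between it and the boron. H6 is one of the hydrogens on boron, and it is the one that moves: B6-H6 breaks and H6-C5 forms, carrying H6 from boron across to the imine carbon. In the same step C5-N8 drops to a single bond. The product carries no formal charges: C5 now bears the former H6 beside its methyl groups, and B6 bears two hydrogens.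

For this reaction's class there is a card (the numbers of one class's reactions, counted together), made from 57 reactions that we computed ourselves; as drawn, each is a hydride shift from boron to carbon in the Lewis adduct of a borane and an imine; they all start from the adduct of borane, dimethylborane, or another borane with a hydrogen on boron, and the N-methylimine of cyclobutanone, an imine of formaldehyde, an imine of acetone, or an N-methyl ketimine with two identical carbon groups on the imine carbon, and have their barrier counted from that adduct, not from the free reactants. Measured from the minimum at the reactant end of the path, every barrier here is an electronic energy at ωB97M-V/def2-TZVP//B3LYP-D3(BJ)/def2-SVP in the gas phase. 25.1 kcal/mol is the card's median barrier, and 20.9 kcal/mol to 28.8 kcal/mol holds eight of ten of its barriers. Tried on its own members, each left out in turn, the median of the others misses the calculated barrier by 2.6 kcal/mol on the mean; 49% of these estimates lie within two kcal/mol. This reaction's own estimate, made without it, is 25.1 kcal/mol. Computed for this reaction itself, the barrier is 21.7 kcal/mol. Against the card's middle eight tenths this barrier lies inside the span. At 3.4 kcal/mol too high, the estimate's miss is larger than the card's mean error of 2.6 kcal/mol. At the saddle point, for H6-C5 eight of ten of the card's reactions have 1.88 Å to 1.99 Å, the card estimates 1.92 Å, and the calculation gives 1.93 Å; for B6-H6 eight of ten of the card's reactions have 1.25 Å to 1.27 Å, the card estimates 1.26 Å, and the calculation gives 1.26 Å.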